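The forecaster could see the drawn reaction, `O=C1OCCc2c1cccc2/[CH:7]=[N:4]/c1ccc(F)cc1.O=[C:10]([C@@H]1CCC[N:1]1[C:6]1=[CH:5]CCCC1)[OH:11]>>O=C1OCCc2c1cccc2[C@H:7]([NH:4]c1ccc(F)cc1)[C@H:5]1CCCC/[C:6]1=[N+:1]1\CCC[C@H]1[C:10](=O)[O-:11]`, and none of the calculated numbers.

In kind, the step is an addition of a proline enamine to an imine.

Two bonds form in it, C7-C5 and N4-H11, and one breaks, H11-O11. The substrate holds the C7-N4 double bond, and the cyclohexanone proline enamine holds the C6-C5 double bond beside N1 and the acid group with H11 on O11. The product is drawn with a positive charge on N1 and a negative charge on O11. What the forecaster could not see was the height of the barrier or the length of any bond at the transition state.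

What might one expect of H11? From the structures one would expect C5 to attack C7 with the acid delivering H11 to N4. The forecaster reasoned that the addition would create a badly separated charge pair without this proton transfer. It reasoned that N4 should grow more basic with the attack on C7. The forecaster argued that the acid would activate the imine during the carbon-carbon bond formation. The forecaster judged that the fluorophenyl group would make N4 somewhat less basic and that N4 would need substantial proton donation all the same. H11 should sit slightly nearer N4 than O11 at the transition state, with both distances stretched.

What might the barrier be? The forecaster expected a cost from twisting the enamine into alignment, from building iminium and carboxylate character and from losing the imine conjugation. The forecaster assumed that the intramolecular ion pair would offset much of the charge separation. The forecaster inferred one figure for the barrier from this balance.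

How high is the step in the calculation?

Geometries and energies were computed with OrbMol v2, a neural network potential.

Read free energy (298 K, 1 atm, low modes after Grimme), gas phase, counted from the complex of the two partners, save where noted.

The step has a barrier of 21.1 kcal/mol; the blind forecast of 13.0 kcal/mol for the barrier proved 8.1 kcal/mol too low. Its two sides differ by a reaction energy that comes to 8.9 kcal/mol between the minima at the two ends of the path. Only one starting conformer was followed.

How far have the bonds between the heavy atoms changed? Bond orders are Wiberg's, from GFN2-xTB. The new carbon-carbon bond shows C7-C5 at 2.29 Å at the transition state, with C7-C5 with a bond order of 0.29. Its counterpart in the product is C7-C5 at 1.59 Å at the product end of the path. The enamine side of the saddle point has C6-C5 with a bond order of 1.41 at the transition state and N1-C6 with a bond order of 1.34. The imine and carboxyl sides have C7-N4 with a bond order of 1.39 and O11-C10 with a bond order of 1.42.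

Where does H11 stand? Its two bonds at the saddle point show H11-O11 with a bond order of 0.08 and N4-H11 with a bond order of 0.81. In the reactant the acid group has H11-O11 at 0.99 Å at the reactant end of the path. The saddle point shows H11-O11 at 1.67 Å at the transition state, and the forecast of 1.28 Å for H11-O11 proved 0.39 Å too short. On the nitrogen side the product has N4-H11 at 1.02 Å at the product end of the path. The transition state itself holds N4-H11 at 1.05 Å at the transition state. The forecast of 1.23 Å for N4-H11 proved 0.18 Å too long. The potential was fitted to reproduce ωB97M-V/def2-TZVPD. To match DFT on steps of this kind, the energy of the saddle point was lowered by three tenths of a kcal/mol.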